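`C[Si:5](C)(C)[C:1](c1cccc(Cl)c1)=[O:7]`

The carbonyl carbon C1 carries two groups beside its oxygen O7: a trimethylsilyl group, bonded through Si5, and a phenyl ring with one chlorine. The reaction as drawn is `C[Si:5](C)(C)[C:1](c1cccc(Cl)c1)=[O:7]>>C[Si:5](C)(C)[O:7][C:1]c1cccc(Cl)c1`. As drawn, from left to right, this step is a 1,2-shift of silicon from carbon to oxygen in an acylsilane. In the reactant, Si5 has four carbon neighbours, the three methyl carbons and C1. C1 has three neighbours, namely Si5, O7 and one carbon of the ring, and O7 is bonded to C1 alone, by a double bond. The ring has six carbon atoms, and the ring carbon bearing chlorine stands meta to the ring carbon bonded to C1. No hydrogen sits on C1, O7 or Si5. Si5 and O7 both stand on C1, so the bond that must form joins two neighbours of one carbon. Between these three labelled atoms one bond breaks, one forms and one changes its order. The Si5-C1 bond breaks. The new Si5-O7 bond forms. C1-O7 drops to a single bond. The methyl groups stay on Si5 and the ring stays on C1, and no atom enters or leaves, so reactant and product are isomers. New in the product is the bond between silicon and oxygen: O7 now bears Si5 and C1, Si5 has O7 in the place of C1, and C1 bears O7 and the ring and nothing else. That makes C1 a carbene carbon as drawn, and neither side carries a formal charge. Gas phase, electronic energies, barriers from the reactant at its lowest located minimum; the geometries come from B3LYP-D3(BJ)/def2-SVP. Between B3LYP-D3(BJ)/def2-SVP and ωB97M-V/def2-TZVP this step's barrier moves by -6.8 kcal/mol: from 35.7 kcal/mol to 28.9 kcal/mol. In its class, 81 steps computed alike, the same change comes to -7.1 kcal/mol in the median and to between -7.7 kcal/mol and -6.7 kcal/mol in eight of ten: this step lies inside that span. For a next step of this class computed alike: add the class's median to the barrier at B3LYP-D3(BJ)/def2-SVP and allow for 0.6 kcal/mol: in eight of ten or more of these steps the sum lay that near the barrier at ωB97M-V/def2-TZVP. For this step too the sum came within the allowance: 28.6 kcal/mol, 0.3 kcal/mol from its barrier at ωB97M-V/def2-TZVP; with nothing added the two barriers lie 6.8 kcal/mol apart; this step is one of the 81 steps counted.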